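Notes to self: reactant end of the path, every bond still as drawn. The full step with its labels: `C[C@@H:5]1[CH:1]=[C:7](c2cccc(F)c2)[CH2:6][C:8]1=[O:9]>>C/[CH:5]=[CH:1]\[C:7](c1cccc(F)c1)=[CH2:6].[C-:8]#[O+:9]`. The step drawn here, read from left to right, is a cheletropic loss of carbon monoxide from a cyclic ketone to a diene.

Reactant, atom by atom. `C[C@@H:5]1[CH:1]=[C:7](c2cccc(F)c2)[CH2:6][C:8]1=[O:9]` has a five-membered ring, all carbon: C8, C5, C1, C7 and C6. C8 is the carbonyl carbon. It has a double bond to O9 and single bonds to its two ring neighbours, C5 and C6. C5 carries a methyl group and one hydrogen, and it is the one stereocentre of the molecule as drawn. From C5 the ring goes on to C1, which carries one hydrogen and has a double bond to C7. C7 carries no hydrogen. Its substituent is the aryl group, a phenyl ring with fluorine meta to the point of attachment. C6 is a methylene group, and it links C7 back to C8.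

So the two ring neighbours of the carbonyl carbon are unlike. The C5 side has the methyl group directly on the atom bonded to C8. The C6 side has two hydrogens there, and the aryl group stands one atom along, on C7. C7 is also the atom next to C1, in the middle of the ring's carbon chain.

Now the two products. `[CH2:6]=[C:7](/[CH:1]=[CH:5]\C)c1cccc(F)c1` is the diene, a chain running C5, C1, C7, C6 with the methyl group on the C5 end, the aryl group on C7 and a methylene end at C6. As drawn, the methyl group and C7 stand cis across the C5-C1 double bond. `[C-:8]#[O+:9]` is carbon monoxide, made of C8 and O9, drawn with a formal negative charge on C8 and a formal positive charge on O9.

What has to change between the two drawings: C5-C8 breaks and C6-C8 breaks, so the ring is lost and C8 leaves with O9 as a separate molecule. These are the two bonds that break, and no new bond forms between atoms that were unbonded. C5-C1 rises to a double bond. C7-C6 rises to a double bond. C1-C7 drops to a single bond. C8-O9 is drawn double in the reactant and triple in the product. The stereocentre at C5 is gone in the diene.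

A bond's progress is the share made of its change in Wiberg bond order from end to end of the path; the energies, electronic, in the gas phase, at B3LYP-D3(BJ)/def2-SVP, count from the minimum at the reactant end of the path. This step's barrier is 58.0 kcal/mol and its reaction energy +30.0 kcal/mol. The saddle point has C5-C8 at 2.13 Å (bond order 0.38) and C6-C8 at 2.16 Å (bond order 0.39). The 333 steps of its class, computed alike, have a median of 58% for how far the two breaking bonds have come at the saddle point, and eight of ten lie between 56% and 60%; here it is 60% on the mean: this step lies at the upper edge of that span, within a point of its end. These steps split at their median reaction energy, +28.4 kcal/mol: the less uphill half has its saddle points at a median of 57%, the other half at 58%: within a point of each other: in this class the two halves do not part; this step is of the more uphill half. Three classes computed alike, in the order of their median reaction energies, each with that median and with the median of how far the bonds have come at its saddle points: 410 steps of the kind a 1,3-dipolar cycloaddition of a nitrile sulfide to an alkene: -33.6 kcal/mol, 27%; 120 steps of the kind a propargyl Claisen-type [3,3]-sigmatropic rearrangement to an allene: -24.9 kcal/mol, 38%; this step's own class, 333 steps: +28.4 kcal/mol, 58%. In this step's class the bonds have come within 2 points of the class's median in eight of ten or more of the steps: so much to allow for on a next step of the class. With the geometries unchanged, a better level, ωB97M-V/def2-TZVP, gives this step a reaction energy of +25.3 kcal/mol. At ωB97M-V/def2-TZVP the median reaction energy for this step's class would be about +24 kcal/mol in place of +28.4 kcal/mol. At ωB97M-V/def2-TZVP the median reaction energy for the 1,3-dipolar cycloaddition of a nitrile sulfide to an alkene would be about -44 kcal/mol in place of -33.6 kcal/mol.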